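Notes to self on this step, starting from the drawings. In `[NH:8]=[CH2:4]` the carbon-nitrogen double bond is C4-N8: C4 is a methylene end and N8 carries one hydrogen. In `C1[CH2:7][CH:6]1[NH2:3]` a three-membered carbon ring carries an amino group. N3 sits on the ring carbon C6, H3 sits on N3, and C7 is a ring methylene bonded to C6. The third ring carbon carries no label and ends up in the chain of `[H]/[N:3]=[CH:6]/C[CH2:7][CH2:4][NH2:8]` between C6 and C7.

What has to change: C7-C6 breaks and the ring opens. C4-C7 forms, joining the two molecules. H3 moves between the nitrogens: N3-H3 breaks and N8-H3 forms. C6-N3 rises to a double bond and C4-N8 drops to a single bond. At the saddle point the reacting atoms C4, C7, C6, N3, H3 and N8 form a ring of six atoms.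

The saddle point and the minima on both sides were optimised at B3LYP-D3(BJ)/def2-SVP in the gas phase, and the other levels here are single points on those geometries. Open questions for later me: what does the dispersion term do to this barrier, how far does the number differ at each other level, and how high is it at each one?

For these notes, energies are given in electronic energy at B3LYP-D3(BJ)/def2-SVP in the gas phase, unless something else is named, and a barrier is counted from the separated molecules. In the calculation, at B3LYP-D3(BJ)/def2-SVP, in electronic energy, the D3(BJ) dispersion term lowers the barrier, counted from the separated molecules, by 5.8 kcal/mol. Now the two single points, one functional at a time. For the first of them, set against B3LYP-D3(BJ)/def2-SVP, M06-2X/def2-TZVP//B3LYP-D3(BJ)/def2-SVP raises the barrier, counted from the separated molecules, by 12.1 kcal/mol, both in electronic energy in the gas phase. For the second, set against B3LYP-D3(BJ)/def2-SVP, ωB97M-V/def2-TZVP//B3LYP-D3(BJ)/def2-SVP raises the barrier, counted from the separated molecules, by 11.9 kcal/mol, both in electronic energy in the gas phase.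

And the barriers themselves, in the same order of levels? Computed on those geometries, the barrier in electronic energy above the separated molecules in the gas phase, always with the saddle point and the minima on both sides as optimised at B3LYP-D3(BJ)/def2-SVP, comes to 34.1 kcal/mol at B3LYP-D3(BJ)/def2-SVP, 40.0 kcal/mol at B3LYP/def2-SVP, 46.3 kcal/mol at M06-2X/def2-TZVP and 46.0 kcal/mol at ωB97M-V/def2-TZVP.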